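`c1(noc(C)c1COc1cc(c(C[O:5][C:4](=O)[N:6]2[C@@H:11]([CH2:9][NH:3][CH2:10][C@@H:2]2[CH3:1])[CH3:7])c(F)c1)F)C`

The ring C11-C9-N3-C10-C2-N6 is what moves. I draw the whole molecule: `c1(noc(C)c1COc1cc(c(C[O:5][C:4](=O)[N:6]2[C@@H:11]([CH2:9][NH:3][CH2:10][C@@H:2]2[CH3:1])[CH3:7])c(F)c1)F)C`. A neural network potential named OrbMol v2 supplied geometries and energies.

I walk round the ring atom by atom. N3 carries H3 and faces N6 across the ring. C9 and C10 are methylene carbons, and each joins N3 to a substituted ring carbon. C2 carries the methyl group C1, and C11 carries the methyl group C7. Both of these carbons are stereocentres, and both are bonded to N6. N6 is bonded to C4, the carbonyl carbon of a carbamate. Besides its carbonyl oxygen, C4 holds O5. From O5 the chain runs through a methylene carbon to a benzene ring with fluorine on each side of that attachment. An ether link then leads from the benzene ring to a dimethyl isoxazole. All of that tail hangs from N6. The step is a piperazine ring passing out of its chair.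

The drawing leaves me with questions. Which chair do I start from? Is it the lower chair? What shape does the ring reach? Does N3 stay pyramidal along the way? Does N6 stay flat? Does the carbamate tilt about C4-N6? How high is the saddle point? Where does the second minimum lie? Does the path reach the other chair?

I begin with the start. The chair is the one in which C7 on C11 is axial, H3 on N3 is axial and C1 on C2 is axial. Whether this chair is the lower of the two was not computed. A chair stands at the start and a twist-boat at the end.

Now I follow the ring nitrogens through the motion. At the saddle point the total of the bond angles around N3 comes to 333°; it is about 330° in the chair and about 335° in the twist-boat. The total of the bond angles around N6 is about 360° in the chair, 359° at the transition state and about 355° in the twist-boat. I turn to the carbamate attached at N6. At the transition state the tilt about C4-N6, counted from flat, comes to about 5°.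

I still need the numbers for the path. The potential stands in for ωB97M-V/def2-TZVPD. I set my reference for the energies. The measure is gas-phase electronic energy, from the starting minimum. I find a saddle point 7.7 kcal/mol above the start. The barrier comes from one initial conformer. The second minimum sits 4.9 kcal/mol above the first. I also note 2.8 kcal/mol for the reverse step. This is the first leg of a ring inversion; the way on to the other chair was not computed.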